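Which bonds have to be made and broken in `COC(=O)[CH2:1][C:4]1([N+:6](=[O:8])[O-:2])CCC1>>COC(=O)[CH:1]=[C:4]1CCC1.[N:6](=[O:8])[OH:2]`?

H1-O2 has to be made, and H1-C1 and C4-N6 have to be broken. The step drawn here, read from left to right, is a five-centre loss of nitrous acid from a nitroalkane. On the left stands one molecule, `COC(=O)[CH2:1][C:4]1([N+:6](=[O:8])[O-:2])CCC1`, a methyl ester built on a cyclobutane ring. Its ester carbonyl carbon is bonded to C1, a carbon with two hydrogens, H1 among them, and C1 is bonded to C4. C4 is a member of the ring, so two ring carbons sit on it beside C1 and the nitro group, whose nitrogen is N6. N6 carries a formal positive charge, a double bond to O8 and a single bond to O2, and O2 carries the formal negative charge. On the right stand two molecules. H1 passes from C1 to O2, and N6 leaves C4 with both its oxygens: that fragment is nitrous acid, `[O:8]=[N:6][OH:2]`, with the former H1 on O2 and carrying no formal charge. The other product is the unsaturated ester `COC(=O)[CH:1]=[C:4]1CCC1`, where C1-C4 rises to a double bond. C1 holds the ester group and one hydrogen, and the double bond stands outside the ring.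

One set of geometries, optimised at B3LYP-D3(BJ)/def2-SVP, serves both levels; a reaction energy is the difference between the separate, relaxed molecules of the two sides; electronic energies in the gas phase are used throughout. For this step the calculation gives a reaction energy of 25.6 kcal/mol at B3LYP-D3(BJ)/def2-SVP and of 18.6 kcal/mol at B3LYP-D3(BJ)/def2-TZVP: the reaction energy shifts by -7.0 kcal/mol. For this class (94 counted steps), the median shift is -6.4 kcal/mol and eight of ten fall between -7.4 kcal/mol and -5.5 kcal/mol; this step, one of those counted, lies inside that span. As to a further step of the class, the reaction energy at B3LYP-D3(BJ)/def2-TZVP is estimated as the one at B3LYP-D3(BJ)/def2-SVP less 6.4 kcal/mol, usually to within 1.0 kcal/mol, that span's farthest reach from its median; the margin tells how well the one level can stand in for the other in this class, not how accurate either is. Applied to this step, the rule turns 25.6 kcal/mol into 19.2 kcal/mol (less 6.4 kcal/mol); at B3LYP-D3(BJ)/def2-TZVP the calculation gives 18.6 kcal/mol, 0.6 kcal/mol away, inside the margin; the rule aside, 7.0 kcal/mol separates the value at B3LYP-D3(BJ)/def2-SVP from the value at B3LYP-D3(BJ)/def2-TZVP.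

How often such an estimate holds was counted on some computed cases of the class; for further cases it may hold less often.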